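Which groups stand on the reacting atoms can be read from the reaction as drawn: `C[N-:8][N+:2]#[C:3]C(F)(F)F.C[C:6](c1ncco1)=[O:7]>>C[N:8]1[N:2]=[C:3](C(F)(F)F)[O:7][C@@:6]1(C)c1ncco1`.

The step drawn here, read from left to right, is a 1,3-dipolar cycloaddition of a nitrile imine to a carbonyl group.

What stands on the three-atom chain? In the nitrile imine `C[N-:8][N+:2]#[C:3]C(F)(F)F`, the chain runs C3, N2, N8. C3 bears a trifluoromethyl group and is joined to N2 by a triple bond. N2 carries the formal positive charge. N8 carries the formal negative charge and bears a methyl group.

What stands at the carbonyl group? The ketone `C[C:6](=[O:7])c1ncco1` has O7 doubly bonded to C6, and C6 bears a methyl group and an oxazole ring. That ring is attached through its carbon between the ring oxygen and the ring nitrogen, which places both of these ring atoms two bonds from C6.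

Which bonds change? Two bonds form: C3-O7 joins the chain end with the trifluoromethyl group to the carbonyl oxygen, and N8-C6 joins the chain end with the methyl group to the carbonyl carbon. O7-C6 drops to a single bond. C3-N2 is a triple bond in the nitrile imine and a double bond in the product.

What does the product contain? In `C[N:8]1[N:2]=[C:3](C(F)(F)F)[O:7][C@@:6]1(C)c1ncco1`, the atoms N8, N2, C3, O7 and C6 make up a five-membered ring, and neither nitrogen carries a formal charge. C6 has four different neighbours: N8, O7, a methyl group and the oxazole ring. The drawing gives it one configuration.

The zero of every barrier is the separated molecules; a solvent model enters by single points alone, on the geometries optimised in the gas phase; all barriers rest on electronic energies from B3LYP-D3(BJ)/def2-SVP. This step has a barrier of 3.5 kcal/mol in the gas phase and one of 6.7 kcal/mol in a conductor-like polarizable continuum model of acetonitrile: a change of +3.2 kcal/mol. With 54 steps of this class counted, the median of the shifts is +2.9 kcal/mol, and +1.8 kcal/mol to +4.0 kcal/mol is the span of eight in ten; this step, itself counted, lies within that span. When a further step of the class is taken up, the barrier in the conductor-like model of acetonitrile is estimated as the one in the gas phase plus 2.9 kcal/mol; the margin that goes with the estimate is 1.1 kcal/mol, the span's greatest distance from the median; no error of a continuum model is in that margin, only the spread of the shift. This step's barrier by the rule is 3.5 kcal/mol plus 2.9 kcal/mol, which is 6.4 kcal/mol; the barrier computed in the conductor-like model of acetonitrile is 6.7 kcal/mol, a distance of 0.3 kcal/mol, inside the margin; without the 2.9 kcal/mol of the rule the gap is 3.2 kcal/mol.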